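`COc1ccc([C:7]2=[CH:9][CH2:5][S:8](=O)(=O)[C@H:4]2C)cc1`

How does this ring lose its sulfur dioxide, and how high is the climb?

Let us take it slowly and start with the groups as they are drawn, since all of this first part can be read with a pencil. C4 carries a methyl group and a hydrogen, and it is bonded to S8 and to C7. C7 carries a benzene ring with a methoxy group at its para position, and C7 is double-bonded to C9. C5 is a plain methylene between C9 and S8. S8 carries two oxygens. The ring of the reactant has five members. Its atoms are S8, C4, C7, C9 and C5.

Now write the whole step down: `COc1ccc([C:7]2=[CH:9][CH2:5][S:8](=O)(=O)[C@H:4]2C)cc1>>COc1ccc(/[C:7]([CH:9]=[CH2:5])=[CH:4]/C)cc1.O=[S:8]=O`. Compare the two sides atom by atom. On the right, S8 stands apart with its two oxygens, and C4, C7, C9 and C5 form an open chain of four carbons. The methyl group stays on C4, and the benzene ring stays on C7. The methoxy group appears unchanged on both sides. Two bonds break: C5-S8 and C4-S8. C5-C9 rises to a double bond, C7-C4 rises to a double bond, and C9-C7 drops to a single bond.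

The step drawn here, read from left to right, is a cheletropic loss of sulfur dioxide from a 3-sulfolene to a diene.

Here is what the forecaster reasoned from the structures alone. The forecaster pictured one continuous passage over a single transition state, with no intermediate and no shoulder on the way to the separated molecules. The forecaster argued that the two carbon-sulfur bonds would differ. Stretching C4-S8 should place radical or cationic character on a secondary centre. That centre should be allylic to the double bond, and the forecaster mistakenly took it to be conjugated through C7 into the benzene ring, to which the para methoxy group should donate electrons; in fact C7 is the middle carbon of that allyl unit, so a radical or charge at C4 does not spread into the benzene ring. The forecaster also wrongly held that the methylene at C5 would have allylic stabilisation alone, though a radical or charge there is conjugated through C9 and C7 into the benzene ring. The forecaster concluded that C4-S8 would lead and that C5-S8 would lag until the diene was nearly formed. The forecaster reasoned that the substituents at C4 and C7 would ease the climb somewhat compared with an unsubstituted ring. The forecaster expected the transition state to sit roughly midway, with both carbon-sulfur distances stretched unequally.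

Now to the calculation, where two conventions come first. Unless something else is named, an energy here is an electronic energy at B3LYP-D3(BJ)/def2-SVP in the gas phase, and a barrier is counted from the minimum at the reactant end of the path. By bond order is meant the Wiberg bond order in the IAO basis, by charge the IAO charge.

Walk along the path from the reactant end, and keep your eye on the two carbon-sulfur bonds, the ones that must break. Here are their lengths and bond orders at a point near the start of the stretch. 3% into the stretch of the path in which the bonds change, the electronic energy at B3LYP-D3(BJ)/def2-SVP in the gas phase stands at 8.5 kcal/mol above the minimum at the reactant end of the path; C5-S8 is 1.90 Å long (bond order 0.69), C4-S8 is 1.87 Å long (0.70).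

Where does the transition state lie, and what do the same two bonds look like there? The transition state comes at 50% of the stretch of the path in which the bonds change. 50% into the stretch of the path in which the bonds change, the electronic energy at B3LYP-D3(BJ)/def2-SVP in the gas phase stands at 23.1 kcal/mol above the minimum at the reactant end of the path; C5-S8 is 2.48 Å long (bond order 0.27), C4-S8 is 2.17 Å long (0.43). The point at 50% of that stretch is not the path's end: its energy stands 19.6 kcal/mol above the minimum at the product end of the path. The step shows a reaction energy in electronic energy between the minima at the two ends of the path at B3LYP-D3(BJ)/def2-SVP in the gas phase that comes to 3.5 kcal/mol.

How high is the climb over this transition state? The calculation finds a 23.1 kcal/mol barrier in electronic energy above the minimum at the reactant end of the path at B3LYP-D3(BJ)/def2-SVP in the gas phase. Beside it stands a 37.6 kcal/mol barrier in electronic energy above the minimum at the reactant end of the path at ωB97M-V/def2-TZVP//B3LYP-D3(BJ)/def2-SVP in the gas phase. On the height of the climb, the blind forecast of 30.0 kcal/mol for the barrier in electronic energy above the minimum at the reactant end of the path at B3LYP-D3(BJ)/def2-SVP in the gas phase came out 6.9 kcal/mol too high.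

Do the two carbon-sulfur bonds change together or one after the other? C5-S8 is half changed at 39% of the stretch of the path in which the bonds change. C4-S8 is half changed at 54% of that stretch. C5-S8 is further along than C4-S8 at the transition state. For the sequence of these two bonds, the blind forecast that C4-S8 would change before C5-S8 along the path has the numbers leaning against it: they put C5-S8 ahead, though not by enough on every measure for a firm call.

What of the place of the transition state along the path? The forecast that the transition state would be central holds: judged by how far the bond changes have come, the transition state is central.

And the shape of the whole path? The forecast that the path would run in one stage holds: along the path the bonds change in one stage. On the same geometries the more reliable ωB97M-V/def2-TZVP gives this step a reaction energy of +15.8 kcal/mol.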